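`C1CC1[C:6](/[CH:7]=[CH:2]\[CH3:4])=[O:1]>>C1CC1/[C:6](=[CH:7]/[CH:2]=[CH2:4])[OH:1]`

`COc1ccc([C:6](/[CH:7]=[CH:2]\[CH3:4])=[O:1])cc1>>COc1ccc(/[C:6](=[CH:7]/[CH:2]=[CH2:4])[OH:1])cc1`

One class holds both reactions shown: taken from left to right as drawn, either one is a [1,5] sigmatropic shift of hydrogen from a methyl group, cis to the carbonyl group, to the oxygen of an enone or enal, giving a dienol.

The single change between the two structures is the group on C6: the cyclopropyl member carries a three-membered carbon ring there, the 4-methoxyphenyl member a benzene ring bearing a methoxy group. On the left-hand side of each reaction stands an enone. C6 is its carbonyl carbon, doubly bonded to O1 and singly bonded to C7; C7 and C2 share a double bond; and C2 bears the methyl carbon C4, which holds H4. On the right-hand side stands a dienol, with a hydroxyl group on C6 and a methylene end at C4. The right-hand side has the new bond H4-O1, and H4-C4 is lost. C6-O1 drops to a single bond, and so does C2-C7. C7-C6 rises to a double bond, and so does C4-C2. The changed group is bonded to C6 on both sides: to the carbonyl carbon on the left-hand side, to the carbon of the enol on the right-hand side. It therefore sits on an atom whose bonds change, next to O1 and C7, while C2 and C4 lie further off along the chain.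

Two reaction energies within 1.0 kcal/mol of each other are too close to call; otherwise the more negative one is named as the lower; either member's reaction energy is a difference between the reactant and the product, each at its lowest located minimum: right-hand side less left-hand side; structures are not part of the comparison: reactants and products are those of B3LYP-D3(BJ)/def2-SVP, and so are the harmonic frequencies; neither the level nor the medium changes: each number is a reaction energy at B3LYP-D3(BJ)/def2-SVP in the gas phase; the conditions behind a free energy are an ideal gas at 1 atm for each molecule, and 298.15 K.

Taken in electronic energy, the reaction energy is 12.2 kcal/mol in the cyclopropyl member's case and 10.7 kcal/mol in the 4-methoxyphenyl member's; the difference comes to 1.5 kcal/mol, and the lower value belongs to the 4-methoxyphenyl member.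

In free energy the cyclopropyl member shows a reaction energy of 13.6 kcal/mol, the 4-methoxyphenyl member one of 11.6 kcal/mol; the two differ by 2.0 kcal/mol, with the 4-methoxyphenyl member the lower.

Subtracting the cyclopropyl member's reaction energy from the 4-methoxyphenyl member's gives the energy of a formal exchange: the 4-methoxyphenyl member's reaction forwards, the cyclopropyl member's backwards.

From electronic energy to free energy, +1.4 kcal/mol is the shift of the cyclopropyl member's reaction energy and +0.9 kcal/mol that of the 4-methoxyphenyl member's; with its sign, the difference is -1.5 kcal/mol before and -2.0 kcal/mol after the change, 0.5 kcal/mol apart.

For this class the count runs over 148 pairs, which draw on 120 reactions: this change of the kind of energy shifts a reaction energy by 1.3 kcal/mol and the difference within a pair by 0.3 kcal/mol, median sizes; in eight pairs out of ten the difference changes by at most 0.5 kcal/mol; ranking is possible in electronic energy for 89 pairs: in free energy the ranking comes out the same in 77, opposite in none, too close to call in 12; this pair was itself counted for the class.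

For a pair of the class that was not counted, take the difference in free energy to be its value in electronic energy: within 0.5 kcal/mol of that value eight times out of ten; in 77 of the 89 ranked pairs the lower member stays the same; for a single reaction energy the median shift is 1.3 kcal/mol: at least twice a difference's 0.3 kcal/mol; the 0.5 kcal/mol reflects how the differences scatter, not how accurate the harmonic treatment is.

For this pair the rule is off by 0.5 kcal/mol, a miss within the 0.5 kcal/mol that covers eight pairs in ten; the ranking is the same both times: the 4-methoxyphenyl member lies lower in electronic energy and in free energy.

How often such an estimate holds was counted on some computed cases of the class; for further cases it may hold less often.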